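The step is drawn as `c1cc([c:4]c(C#N)c1F)N(C[CH:1]=[CH2:7])C(c1ccccn1)=O>>c1(ncccc1)C(=O)N1c2[c:4]([CH2:7][CH:1]C1)c(C#N)c(cc2)F`. C4 is a carbon of the benzene ring with an open valence and no substituent. One ring neighbour of C4 bears the cyano group, and the other bears the amide nitrogen. Fluorine stands on the ring carbon next to the one with the cyano group. The amide nitrogen also carries a carbonyl group bonded to a pyridine ring, and an allyl group whose alkene carbons are C1 and C7, with C7 as the terminal methylene.

Which bonds have to change? C7-C4 forms, and C7-C1 becomes single. In the product, C1 bears the open valence. The new ring runs through C4, C7, C1, the methylene group, the amide nitrogen and the ring carbon bonded to that nitrogen.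

The change drawn is a closure of a six-membered ring by an aryl radical onto an allyl group.

How long is the alkene bond in the reactant? The optimised structure has a C7-C1 distance of 1.32 Å at the path's start.

How far apart are C7 and C4 in the transition structure, and how long is C7-C1 there? The computation shows C7-C4 of length 2.38 Å at the saddle and C7-C1 measuring 1.34 Å at the saddle point.

What do the same bonds measure in the product? The computed geometry has a C7-C4 length of 1.51 Å at the product end and C7-C1 measuring 1.49 Å at the path's product end.

How large is the barrier? For the energies that come next, the measure is gas-phase free energy (low modes after Grimme, 298 K, 1 atm), from the minimum on the reactant side. The source of both geometries and energies is a neural network potential, OrbMol v2. The ring closure has a barrier of 2.3 kcal/mol. The path started from one starting conformer.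

And what is the energy of the product side? The step comes with a reaction energy of -41.7 kcal/mol, between the two end minima. The potential mimics ωB97M-V with def2-TZVPD.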